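In `N[C:3](C1C[CH2:4][C:1](O)([OH:8])C1)=[O:2]>>N[C:3]1([OH:2])C(C[C:1](O)=[O:8])C[CH2:4]1`, the groups at the reacting atoms can be read off the drawing: C1 bears two hydroxyl groups, one of them O8-H8, its ring neighbour C4 is a methylene carbon, and C3 is the carbonyl carbon of a primary amide, with O2 as its oxygen and an amino group beside it. A carbon-carbon bond forms, a hydrogen-oxygen bond forms, a carbon-carbon bond breaks, a hydrogen-oxygen bond breaks, a carbon-oxygen single bond becomes a double bond and a carbon-oxygen double bond becomes a single bond: this pattern the step shares with the other members of its class, steps that start from one molecule, all from two public data sets, all recomputed alike. The class takes in which changing bonds share an atom and leaves out all else in a structure; in size the members go up to 10 non-hydrogen atoms. The reactant is a cyclopentane that carries the geminal diol at C1 and the amide on a ring methine carbon. Round the ring, this methine carbon is linked to C1 through one methylene carbon and to C4 through another. C3 stands outside the ring, and a bond from C4 to C3 spans the methine carbon and the methylene carbon next to C4. In the step, C1-C4 breaks, which opens the five-membered ring, and C4-C3 forms. H8 passes from O8 to O2: O8-H8 breaks and O2-H8 forms. C1-O8 rises to a double bond and C3-O2 drops to a single bond. At the saddle point, the reacting atoms C1, C4, C3, O2, H8 and O8 form a ring of six atoms. The product is a cyclobutane whose four ring carbons are C3, C4, the methine carbon and the methylene carbon next to C4. C3 now bears the amino group and the hydroxyl group O2-H8, and the methine carbon carries a side chain of one methylene carbon that ends in the carboxylic acid at C1, with O8 as its carbonyl oxygen. The geometries come from B3LYP-D3(BJ)/def2-SVP; the barriers, electronic energies in the gas phase, count from the minimum at the reactant end of the path. 65.9 kcal/mol at B3LYP-D3(BJ)/def2-SVP, 73.4 kcal/mol at ωB97M-V/def2-TZVP: this step's barrier moves by +7.5 kcal/mol between the two. Its class, 178 steps computed alike, has a median of +4.3 kcal/mol for that change, with eight of ten from +1.9 kcal/mol to +7.0 kcal/mol: this step lies over the upper end of that span. What carries over to a next step computed alike is the barrier at B3LYP-D3(BJ)/def2-SVP plus the class's median, with an allowance of 2.7 kcal/mol, as an estimate of the barrier at ωB97M-V/def2-TZVP: eight of ten or more of the counted steps lay inside. If nothing is added, this step's barrier at B3LYP-D3(BJ)/def2-SVP is 7.5 kcal/mol off the one at ωB97M-V/def2-TZVP; adding the median gives 70.2 kcal/mol and leaves 3.2 kcal/mol: outside the allowance. This step is itself among the 178 steps counted.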